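`[BH3-:8][NH3+:7].C[C@H](c1ccc(Br)cc1)[CH:1]=[O:5]>>[BH2:8][NH2:7].C[C@H](c1ccc(Br)cc1)[CH2:1][OH:5]`

`[BH3-:8][NH3+:7].CCO[C@H](C)[CH:1]=[O:5]>>[BH2:8][NH2:7].CCO[C@H](C)[CH2:1][OH:5]`

One class holds both reactions shown: taken from left to right as drawn, either one is a transfer of two hydrogens from an amine borane to a carbonyl group.

The single change between the two structures is one substituent on the carbon bonded to C1: a 4-bromophenyl group in the 4-bromophenyl member, an ethoxy group in the ethoxy member. On the left-hand side of each reaction stand the amine borane, with formal charges on B8 and N7 and three hydrogens on each of these atoms, and an aldehyde whose carbonyl group joins C1 and O5. On the right-hand side stand a neutral molecule with two hydrogens on each of B8 and N7, and a primary alcohol. In both members the right-hand side has two bonds that the left-hand side lacks, H8-C1 and H7-O5, and two bonds of the left-hand side are gone, B8-H8 and H7-N7. C1-O5 drops to a single bond. The changed group stands on the same carbon on each side, and that one carbon separates the group from C1. In the 4-bromophenyl member a ring carbon is the point of attachment, with the bromine at the opposite ring position; in the ethoxy member the ether oxygen is.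

Reactants and products keep the structures optimised at B3LYP-D3(BJ)/def2-SVP, where their harmonic frequencies are computed as well; for both members the reaction energy is taken between the separate, relaxed molecules of the two sides, right-hand side less left-hand side; the level B3LYP-D3(BJ)/def2-SVP and the gas phase are common to the four reaction energies; reaction energies are ranked with their signs, the more negative being the lower, and not ranked at 1.0 kcal/mol or less apart; the conditions behind a free energy are an ideal gas at 1 atm for each molecule, and 298.15 K. For the reaction energy in electronic energy the calculation returns -22.6 kcal/mol for the 4-bromophenyl member and -25.8 kcal/mol for the ethoxy member, so that the ethoxy member lies 3.2 kcal/mol lower. In free energy, -20.2 kcal/mol is computed as the reaction energy of the 4-bromophenyl member, -23.4 kcal/mol as that of the ethoxy member, so that the ethoxy member lies 3.2 kcal/mol lower. The difference, the ethoxy member's reaction energy less the 4-bromophenyl member's, is what a formal exchange would cost or give: the ethoxy member's reaction forwards together with the 4-bromophenyl member's backwards. From electronic energy to free energy, +2.4 kcal/mol is the shift of the 4-bromophenyl member's reaction energy and +2.4 kcal/mol that of the ethoxy member's; the difference is -3.2 kcal/mol both times: unchanged to the tenth. The count for this class covers 271 pairs built from 249 reactions: a pair's difference changes by a median of 0.4 kcal/mol, against 2.0 kcal/mol for a reaction energy alone, both as sizes; in eight pairs out of ten the change is 0.8 kcal/mol or less; 198 pairs can be ranked in electronic energy, and in free energy the ranking is unchanged in 184, reversed in none and lost, as too close, in 14; this pair was itself counted. On a further pair from this class, the difference in free energy can be put equal to the one in electronic energy, a rule that is off by 0.8 kcal/mol or less eight times out of ten; the lower member stays the lower in 184 of 198 pairs that can be ranked; the 0.4 kcal/mol of a difference compares with 2.0 kcal/mol for a reaction energy on its own: at least double; agreement between the two settings is counted; the accuracy of the harmonic treatment is a separate matter. In this pair the difference is the same to the tenth at both settings, within the rule's 0.8 kcal/mol; in electronic energy as in free energy, the lower reaction energy belongs to the ethoxy member.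

How often such an estimate holds was counted on some computed cases of the class; for further cases it may hold less often.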